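What happens to the bonds in this step, and how high is its barrier?

Start with the groups at the reacting atoms in the step as drawn: `CC[N+:7](=[CH2:4])[O-:2].C/[CH:3]=[N:8]/C>>CC[N:7]1[CH2:4][N:8](C)[C@H:3](C)[O:2]1`. The step drawn here, read from left to right, is a 1,3-dipolar cycloaddition of a nitrone to an imine. In the nitrone, N7 bears an ethyl group and a formal positive charge; it is double-bonded to C4, a methylene carbon with two hydrogens, and singly bonded to O2, which bears a formal negative charge. In the imine, C3 bears a methyl group and one hydrogen, N8 bears a methyl group, and a double bond joins these two atoms. Two bonds form: C4-N8 links the nitrone's methylene end to the imine nitrogen, and O2-C3 links the nitrone oxygen to the imine carbon. C4-N7 drops to a single bond, as does N8-C3. The product is an uncharged five-membered ring, with C3 drawn as a stereocentre.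

Nothing was optimised in a solvent model: the gas-phase geometries are kept, and the energy in such a model is computed on them as they are; barriers are heights above the separated molecules; the level is B3LYP-D3(BJ)/def2-SVP throughout, and the kind of energy is electronic. This step's barrier stands at 9.3 kcal/mol in a conductor-like polarizable continuum model of acetonitrile and at 8.3 kcal/mol in the SMD (solvation model based on density) continuum model of acetonitrile, and the shift is -1.0 kcal/mol. Taking the 65 counted steps of the class together, a median shift of -1.1 kcal/mol is found, and a span of -1.7 kcal/mol to -0.6 kcal/mol for eight of ten; this step is one of the counted; it lies within that span. As for a further step of this class, the estimate of the barrier in the SMD model of acetonitrile is the value in the conductor-like model of acetonitrile less 1.1 kcal/mol, the margin being 0.6 kcal/mol (so far does the span reach from its median); the margin is on the shift alone, not on how true either model is; with 0.6 kcal/mol of margin on 1.1 kcal/mol, eight cases of ten share the sign of the shift, while its size runs from -1.7 kcal/mol to -0.6 kcal/mol. For the step at hand, 9.3 kcal/mol less 1.1 kcal/mol gives 8.2 kcal/mol; computed in the SMD model of acetonitrile, the barrier is 8.3 kcal/mol; the gap, 0.1 kcal/mol, lies inside the margin; had nothing been taken off, 1.0 kcal/mol would lie between the two.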